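I start with the groups next to the metal, and the whole step lies in this drawing: `[RhH:4]<-1(<-[P](C(C)(C)C)(C(C)(C)C)C(C)(C)C)(<-[CH2:1]=[CH:2]1CC1=C(C)[C@@H](CC1=O)OC([C@@H]1C([C@@H]1C=C(C)C)(C)C)=O)(<-[C-:5]#[O+])<-[C-]#[O+]>>[Rh:4](<-[C-]#[O+])([C@@H:2](CC1C(=O)C[C@H](C=1C)OC([C@H]1[C@H](C1(C)C)C=C(C)C)=O)[CH3:1])(<-[C-:5]#[O+])<-[P](C(C)(C)C)(C(C)(C)C)C(C)(C)C`

At the start Rh4 bears tri-tert-butylphosphine and two carbon monoxide ligands. Rh4 also carries H4 and the alkene C1-C2, held side-on. C1 is the end carbon, with two hydrogens. C2 carries a methylene link to a five-membered ring with a ketone and a methyl group. That ring holds an ester, and the ester leads on to a three-membered ring. I set that far end aside for now and stay at the metal.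

The step is a hydride shift from rhodium to the end carbon of a bound alkene. As drawn, C1-H4 forms, and Rh4-H4 and Rh4-C1 break. In the drawing of the end, C2 sits on Rh4 as an alkyl carbon, C1 has become a methyl group, and the same three ligands remain on Rh4.

Behind coordinates and energies stands a neural network potential named OrbMol v2. One arrangement of the ligands was computed.

The drawing leaves me some questions. Does the alkene have to turn before H4 can reach C1? How far is H4 from C1 at the top of the barrier? Does Rh4 still hold C1 there? What does the whole step cost, and where does it end?

I take them in order. At the start the alkene lies across the line from Rh4 to H4, so its turn is part of the climb.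

First the hydrogen. In the starting form Rh4-H4 is 1.55 Å, at the top of the barrier 1.61 Å. At the top of the barrier C1-H4 is 1.55 Å, in the final form 1.09 Å.

Now the carbons of the alkene. At the top of the barrier Rh4-C1 is 2.25 Å. Rh4-C2 is 2.13 Å at the top of the barrier. At the top of the barrier C2-C1 comes to 1.43 Å; it is 1.39 Å in the starting form and 1.53 Å in the final form.

Then I turn to the ligand carbon C5. Rh4-C5 is 1.92 Å in the starting form and 1.95 Å at the top of the barrier.

I add the angles around the moving hydrogen. The angle Rh4-H4-C1 measures 91° at the top of the barrier. The angle C2-Rh4-H4 measures 74° at the top of the barrier.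

Now the energies. OrbMol v2 was fitted to ωB97M-V/def2-TZVPD, and a small network trained at that level on like steps corrected its electronic energies. Electronic energies include no zero-point energy, and a hydrogen moves in this step. Gas-phase electronic energy is meant, counted from the first minimum. I read a climb of 16.9 kcal/mol to the saddle point. A single starting conformer lies behind the barrier. The end lies 1.3 kcal/mol below the start. That leaves 18.2 kcal/mol for the reverse step.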